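`C[C@H:1]1[CH:4]=[C:5](c2ccc(Cl)cc2)[CH2:6][S:3]1(=O)=O>>C/[CH:1]=[CH:4]\[C:5](c1ccc(Cl)cc1)=[CH2:6].O=[S:3]=O`

`C[C@H:1]1[CH:4]=[C:5](F)[CH2:6][S:3]1(=O)=O>>C/[CH:1]=[CH:4]\[C:5](F)=[CH2:6].O=[S:3]=O`

One class holds both reactions shown: taken from left to right as drawn, either one is a cheletropic loss of sulfur dioxide from a 3-sulfolene to a diene.

The single change between the two structures is the group on C5: the 4-chlorophenyl member has a 4-chlorophenyl group there, and the fluoro member has a fluoro group. The left-hand side of each reaction is one molecule, a ring of the carbon atoms C1, C4, C5 and C6 and the sulfur atom S3. Going round this ring, C1 bears a methyl group and is bonded to C4, C4 is double-bonded to C5, C5 is bonded to C6, and S3, which carries two oxygen atoms, closes the ring between C6 and C1. The right-hand side of each reaction is two molecules: an open-chain diene with the carbon sequence C1, C4, C5, C6, and sulfur dioxide, which contains S3 and its two oxygen atoms. The same bonds change in both members. C1-S3 breaks, and C6-S3 breaks. C1-C4 rises to a double bond, C5-C6 rises to a double bond, and C4-C5 drops to a single bond. On each side, the changed group stands on C5, an atom whose two bonds in the carbon chain, C4-C5 and C5-C6, both change. C5 has no bond to S3 on either side; on the left-hand side it is next to C6, the atom bonded to S3.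

Reaction energies are ranked with their signs, the more negative being the lower, and not ranked at 1.0 kcal/mol or less apart; reactants and products keep the structures optimised at B3LYP-D3(BJ)/def2-SVP, at whichever level their energy is computed; a reaction energy is, for both members, the difference between the separate, relaxed molecules of the two sides, left-hand side subtracted from right-hand side; gas phase and electronic energy are common to the four reaction energies.

At B3LYP-D3(BJ)/def2-SVP, 12.4 kcal/mol is computed as the reaction energy of the 4-chlorophenyl member, 5.5 kcal/mol as that of the fluoro member: a difference of 6.9 kcal/mol, and the fluoro member lies lower.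

The 4-chlorophenyl member's reaction energy at ωB97M-V/def2-TZVP amounts to 20.5 kcal/mol, the fluoro member's to 15.7 kcal/mol: a difference of 4.8 kcal/mol, and the fluoro member lies lower.

Run the fluoro member's reaction forwards and the 4-chlorophenyl member's backwards, on paper: the energy of that exchange is the fluoro member's reaction energy less the 4-chlorophenyl member's.

On going from B3LYP-D3(BJ)/def2-SVP to ωB97M-V/def2-TZVP the reaction energy of the 4-chlorophenyl member shifts by +8.1 kcal/mol, the one of the fluoro member by +10.2 kcal/mol; the difference between the two changes by 2.1 kcal/mol, from -6.9 kcal/mol to -4.8 kcal/mol.

The count for this class covers 438 pairs built from 294 reactions: 0.7 kcal/mol is the median size of a difference's change, 9.0 kcal/mol that of a reaction energy's shift; in eight pairs out of ten the change is 1.4 kcal/mol or less; a lower member is named at B3LYP-D3(BJ)/def2-SVP in 330 pairs; at ωB97M-V/def2-TZVP that member stays lower in 295, gives way in none, and the call is too close in 35; this pair is one of the pairs counted for the class.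

Given a further pair from this class, no correction is applied: the difference at B3LYP-D3(BJ)/def2-SVP is taken over at ωB97M-V/def2-TZVP, and eight times out of ten that misses by 1.4 kcal/mol or less; the ranking is kept in 295 of 330 ranked pairs; for a single reaction energy the median shift is 9.0 kcal/mol: at least twice a difference's 0.7 kcal/mol; the counts compare one setting with the other and give no verdict on either level.

For this pair the rule is off by 2.1 kcal/mol, a miss outside the 1.4 kcal/mol that covers eight pairs in ten; the fluoro member stays the lower member, at B3LYP-D3(BJ)/def2-SVP and at ωB97M-V/def2-TZVP.

How often such an estimate holds was counted on some computed cases of the class; for further cases it may hold less often.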